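`[H]/N=[C:1](/C)[NH2:9].[H]/[N:6]=[C:5](/C)N`

At the saddle point of this step the bonds change in a ring of four atoms, C1, N9, N6 and C5: `[H]/N=[C:1](/C)[NH2:9].[H]/[N:6]=[C:5](/C)N>>[H]/N=[C:1](/C)[C:5](C)(N)[NH:6][NH2:9]`. A class here gathers steps in which the same bonds change; in this step a carbon-carbon bond forms, a nitrogen-nitrogen bond forms, a carbon-nitrogen bond breaks and a carbon-nitrogen double bond becomes a single bond; its fellow members are steps that start from two molecules, from a public data set, recomputed here. Of a structure only the changing bonds, and which of them have an atom in common, decide on membership; 10 non-hydrogen atoms is the largest member's size.

What does each molecule bring to the step? Both reactants are acetamidine, `[H]/N=C(/C)N`: a central carbon carries a methyl group, an amino group and an imine nitrogen with its hydrogen. In the molecule on the left the reacting atoms are the carbon C1 and its amino nitrogen N9, which bears two hydrogens. In the molecule on the right they are the carbon C5 and its imine nitrogen N6, which bears one hydrogen.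

Which bonds change between these atoms? C5-C1 forms and joins the two carbons. N6-N9 forms and joins the two nitrogens. C1-N9 breaks, and C5-N6 drops to a single bond.

What is new in the product? It is `[H]/N=[C:1](/C)[C:5](C)(N)[NH:6][NH2:9]`, with C1, C5, N6 and N9 linked in an open chain by the new bonds C5-C1 and N6-N9. C1 now bears C5 in place of its amino nitrogen. C5 has four single bonds, to its methyl group, its amino group, N6 and C1. N6 bears one hydrogen between C5 and N9, and N9 is the amino group at the end of the chain.

In this class two molecules meet at the saddle point; its barriers here are measured from the separated molecules, at B3LYP-D3(BJ)/def2-SVP, gas phase, on that level's own geometries and harmonic frequencies. The energy that vibrations keep at absolute zero, the zero-point energy, differs between starting point and saddle point: that difference is added to the electronic barrier. For this step the calculation gives 88.4 kcal/mol in electronic energy and 89.6 kcal/mol with zero-point energy: its correction is +1.2 kcal/mol. Over 44 counted steps of the class: a median correction of +0.7 kcal/mol, 0.0 kcal/mol to +1.3 kcal/mol for four in five; this step's correction lies inside that range. A margin of 0.7 kcal/mol around the electronic barrier plus 0.7 kcal/mol took in at least four in five of these steps: keep it for a further step. Applied here the rule yields 89.1 kcal/mol, the calculation 89.6 kcal/mol; that leaves 0.5 kcal/mol, which is inside the margin.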